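I begin with the drawing, `C[B@H-:4](c1ccco1)[N+:6](C)=[CH2:3]>>C[B:4](c1ccco1)[N:6](C)[CH3:3]`. On the left, B4 carries a methyl group, a furan ring, H4 and N6. N6 carries a methyl group and is double-bonded to C3, a methylene end. B4 has the formal negative charge. N6 has the formal positive charge. The step drawn here, read from left to right, is a hydride shift from boron to carbon in the Lewis adduct of a borane and an imine. The step starts from the Lewis adduct of the borane and the imine, and the B-N bond stays; the saddle point and the path are computed here for that adduct alone, in the gas phase.

Now I list what must change. H4-C3 forms. B4-H4 breaks. C3-N6 drops to a single bond. On the right, C3 is a methyl group on N6, and B4 has three neighbours: its methyl group, the furan ring and N6. Both formal charges are gone from the drawing.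

That leaves me with open questions. How far apart are H4 and its two partners at the saddle point? How far has each bond travelled there? What happens to the charges on the atoms involved? How high is the climb, and where does the step end? I take them in that order.

I fix my terms now: the bond orders are of Wiberg's kind, in the IAO basis and the charges are IAO charges, at B3LYP-D3(BJ)/def2-SVP. I take the breaking bond: B4-H4 at 1.23 Å at the reactant end of the path. The forming bond ends as H4-C3 at 1.09 Å at the product end of the path. Between those ends, the saddle point shows lengths of 1.86 Å for H4-C3 and 1.26 Å for B4-H4 at the transition state. In bond orders, the same point has H4-C3 with a bond order of 0.12 and B4-H4 with a bond order of 0.74.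

How far along the road is that? H4-C3 has covered 12% of the way to its product bond order. B4-H4 has covered 20% of the way to its product bond order. The two forming and breaking bonds have made 16% of their change in bond order on average, and the saddle point is early.

Next I look at nitrogen. The saddle point has C3-N6 with a bond order of 1.51 at the transition state and B4-N6 with a bond order of 0.56. I check the shape of the whole path too. Along the path the bonds change in one stage, with a synchronicity of 0.75 at the transition state.

Now the charges, atom by atom. Boron comes in with a charge of -0.05 e on B4 at the reactant end of the path, then shows a charge of 0.04 e on B4 at the transition state. The migrating hydrogen has a charge of -0.04 e on H4 at the reactant end of the path, then a charge of 0.02 e on H4 at the transition state. The methylene carbon has a charge of -0.07 e on C3 at the reactant end of the path, then a charge of 0.00 e on C3 at the transition state.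

That settles the geometry, so I turn to energy. Unless something else is named, an energy here is an electronic energy at ωB97M-V/def2-TZVP on geometries from B3LYP-D3(BJ)/def2-SVP in the gas phase and a barrier is counted from the minimum at the reactant end of the path. How high is the climb? The calculation gives a barrier of 29.2 kcal/mol above the minimum at the reactant end of the path, in electronic energy at ωB97M-V/def2-TZVP//B3LYP-D3(BJ)/def2-SVP in the gas phase. Where does the step end? I close the path with a reaction energy that comes to -32.1 kcal/mol between the minima at the two ends of the path, in electronic energy at ωB97M-V/def2-TZVP//B3LYP-D3(BJ)/def2-SVP in the gas phase.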